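`C[S@:8](=O)[O:3][CH2:9][C:5](c1ccc(Br)cc1)=[CH2:2]`

On the left of this reaction, S8 carries a methyl group and a doubly bonded oxygen, C5 carries a para-bromophenyl ring, and C2 and C9 are both methylene carbons: `C[S@:8](=O)[O:3][CH2:9][C:5](c1ccc(Br)cc1)=[CH2:2]>>C[S@@:8](=O)([CH2:2][C:5](c1ccc(Br)cc1)=[CH2:9])=[O:3]`.

As drawn, from left to right, this step is a [2,3] rearrangement of an allyl sulfinate to an allyl sulfone.

The allyl sulfinate on the left is built on a chain of three carbons. C9 is bonded to O3, and O3 is bonded to S8, which has three neighbours in this molecule: the methyl carbon, O3 and the other oxygen. C5 stands in the middle of the chain and is doubly bonded to C2, the terminal methylene. The allyl sulfone on the right has four neighbours on S8: the methyl carbon, two doubly bonded oxygens and C2. Its chain ends in C9, now a terminal methylene doubly bonded to C5. The new bond is C2-S8, and C9-O3 is lost. C2-C5 drops to a single bond, C5-C9 rises to a double bond, and O3-S8 rises to a double bond. At the transition state, the reacting atoms S8, O3, C9, C5 and C2 form a ring of five atoms.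

Electronic energies in the gas phase are used throughout; reaction energies are differences between the reactant and the product, each at its lowest located minimum; one set of geometries, optimised at B3LYP-D3(BJ)/def2-SVP, serves both levels.

This step's reaction energy reads 4.7 kcal/mol at B3LYP-D3(BJ)/def2-SVP and -11.1 kcal/mol at ωB97M-V/def2-TZVP; that is a shift of -15.8 kcal/mol; so the reaction energy changes sign with the level.

Over 97 counted steps of this class, the median shift is -14.6 kcal/mol, with eight of ten between -15.5 kcal/mol and -13.5 kcal/mol; this step, one of those counted, lies under that span.

As to a further step of the class, the class's rule gives its reaction energy at ωB97M-V/def2-TZVP as the one at B3LYP-D3(BJ)/def2-SVP less 14.6 kcal/mol, allowing 1.1 kcal/mol, as far as that span reaches from the median; it is the shift's spread that the margin measures: how near either level comes to the true value is another matter.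

On this step: 4.7 kcal/mol less 14.6 kcal/mol gives -9.9 kcal/mol, against -11.1 kcal/mol at ωB97M-V/def2-TZVP, a gap of 1.2 kcal/mol, outside the margin.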